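Question: how high is the barrier of the step `CC(C)C[C:10]1=[CH:8][CH2:1][S:9](=O)(=O)[CH2:7][CH:2]=[CH:5]1>>CC(C)C/[C:10]([CH:8]=[CH2:1])=[CH:5]/[CH:2]=[CH2:7].O=[S:9]=O`, and which number deserves that name?

The bonds come first. C1-S9 and C7-S9 have to break, and the sulfur leaves with both of its oxygens as sulfur dioxide. Along the carbon chain the drawn double bonds shift: C1-C8 rises to a double bond, C8-C10 drops to a single bond, C10-C5 rises to a double bond, C5-C2 drops to a single bond, and C2-C7 rises to a double bond. The ring as drawn has seven members, six carbons and one sulfur, and it is open in the product. The isobutyl group on C10 is drawn unchanged on both sides. As drawn, from left to right, this step is a cheletropic loss of sulfur dioxide from a 2,7-dihydrothiepine 1,1-dioxide to a hexa-1,3,5-triene whose middle double bond is cis along the chain.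

Three questions are open. How high does the saddle point lie above the reactant? How does that figure move from one kind of energy to the next? And where does the step end, measured from its start?

The answer needs a convention: energies are given in electronic energy at ωB97M-V/def2-TZVP//B3LYP-D3(BJ)/def2-SVP in the gas phase, unless something else is named, and a barrier is counted from the reactant at its lowest located minimum. Bare electronic energy is the starting kind, and in it the step has a 37.1 kcal/mol barrier in electronic energy above the reactant at its lowest located minimum at ωB97M-V/def2-TZVP//B3LYP-D3(BJ)/def2-SVP in the gas phase. The next kind includes zero-point energy, and here the step has a 34.2 kcal/mol barrier in electronic energy with zero-point energy above the reactant at its lowest located minimum at ωB97M-V/def2-TZVP//B3LYP-D3(BJ)/def2-SVP in the gas phase. Enthalpy comes next, with a 34.9 kcal/mol barrier in enthalpy above the reactant at its lowest located minimum at ωB97M-V/def2-TZVP//B3LYP-D3(BJ)/def2-SVP in the gas phase. The harmonic treatment of free energy gives the step a 33.0 kcal/mol barrier in free energy (harmonic, 1 atm) above the reactant at its lowest located minimum at ωB97M-V/def2-TZVP//B3LYP-D3(BJ)/def2-SVP in the gas phase.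

The treatment of low modes after Grimme places the entropy of each vibration between that of a harmonic oscillator and that of a free rotor, nearer the rotor the softer the vibration, while zero-point energy and enthalpy stay harmonic. With that treatment the step has a 33.2 kcal/mol barrier in free energy (low modes after Grimme, 1 atm) above the reactant at its lowest located minimum at ωB97M-V/def2-TZVP//B3LYP-D3(BJ)/def2-SVP in the gas phase.

The standard state is the remaining choice. The harmonic treatment then gives a 33.0 kcal/mol barrier in free energy (harmonic, 1 M) above the reactant at its lowest located minimum at ωB97M-V/def2-TZVP//B3LYP-D3(BJ)/def2-SVP in the gas phase, and the treatment after Grimme gives a 33.2 kcal/mol barrier in free energy (low modes after Grimme, 1 M) above the reactant at its lowest located minimum at ωB97M-V/def2-TZVP//B3LYP-D3(BJ)/def2-SVP in the gas phase.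

What remains is where the step leads, namely to the triene and sulfur dioxide. The step has a reaction energy of 10.2 kcal/mol in electronic energy between the minima at the two ends of the path at B3LYP-D3(BJ)/def2-SVP in the gas phase. The same two ends show a reaction energy of 21.7 kcal/mol in electronic energy between the minima at the two ends of the path at ωB97M-V/def2-TZVP//B3LYP-D3(BJ)/def2-SVP in the gas phase.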